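Question: which bonds change between the labelled atoms in `CC/[CH:6]=[CH:1]/C(=[OH+])[C:2](C(F)(F)F)=[CH2:4]>>CC[C@@H:6]1[CH2:4][C+:2](C(F)(F)F)C(O)=[CH:1]1`, and what barrier does the calculation give for this step?

C6 carries an ethyl group and one hydrogen, C1 carries one hydrogen, and a double bond joins the two. This double bond is drawn trans, with the ethyl group on C6 opposite the oxygen-bearing carbon attached to C1. That carbon belongs to a protonated ketone: it has a carbon-oxygen double bond, and the oxygen bears one hydrogen and the formal positive charge. On its other side stands C2, which carries the trifluoromethyl group and is joined by a double bond to C4, a methylene end. The oxygen-bearing carbon thus links two alkene units, one ending in C6 and the other in C4.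

The step drawn here, read from left to right, is a Nazarov cyclisation.

The two chain ends C4 and C6 are the atoms that meet, and C4-C6 forms as the new bond. C4-C2 drops to a single bond. C1-C6 drops to a single bond. The product, `CC[C@H:6]1[CH:1]=C(O)[C+:2](C(F)(F)F)[CH2:4]1`, is a five-membered carbocycle. In it, C6 is a stereocentre bearing the ethyl group and one hydrogen, and C4 is a ring methylene. The formal positive charge now stands on C2, which keeps the trifluoromethyl group. The oxygen is a neutral hydroxyl group, and its ring carbon has a new double bond to C1.

Gas phase, electronic energies, barriers from the reactant at its lowest located minimum; the geometries come from B3LYP-D3(BJ)/def2-SVP. 22.5 kcal/mol at M06-2X/def2-TZVP, 21.7 kcal/mol at ωB97M-V/def2-TZVP: this step's barrier moves by -0.8 kcal/mol between the two. Eight of ten of the 133 steps of its class computed alike show a move between -1.4 kcal/mol and -0.2 kcal/mol, with a median of -0.7 kcal/mol: this step lies inside that span. In eight of ten or more of these steps the class's median, added to the barrier at M06-2X/def2-TZVP, gave the barrier at ωB97M-V/def2-TZVP to within 0.7 kcal/mol: on a next step of the class computed alike allow for that much. On this step itself 22.5 kcal/mol with the median added gives 21.8 kcal/mol, 0.1 kcal/mol from the 21.7 kcal/mol at ωB97M-V/def2-TZVP: within that allowance; without the median added the miss is 0.8 kcal/mol; this step is one of the 133 steps counted.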